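Exam question: in the reaction `CC(C)O[C:5](=[O:3])[CH:7]=[C:4]=[O:2].Cl[C:9]#[CH:1]>>CC(C)O[c:5]1[o:3][c:9](Cl)[cH:1][c:4](=[O:2])[cH:7]1`, which bonds change between the labelled atoms, how high is the barrier of this step, and what margin belongs on a further reaction of its class?

In `CC(C)O[C:5](=[O:3])[CH:7]=[C:4]=[O:2]`, C5 carries the isopropoxy group through a single bond to its oxygen and is double-bonded to O3, so C5 and O3 are the carbonyl of the ester group. Next to C5 stands C7, which carries one hydrogen and is double-bonded to C4. C4 is in turn double-bonded to O2, so C7, C4 and O2 make up the ketene unit, and C4 bears no hydrogen and no further group. In `[CH:1]#[C:9]Cl`, a triple bond joins C9, which carries the chlorine, to C1, which carries one hydrogen.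

As drawn, from left to right, this step is a [4+2] cycloaddition of an alpha-oxoketene with an alkyne to a 4H-pyran-4-one.

The chain O3, C5, C7, C4 offers its two end atoms, O3 and C4, to the two carbons of the alkyne. Two bonds form and none breaks. O3-C9 joins the carbonyl oxygen of the ester group to the chlorine-bearing carbon, and C4-C1 joins the central ketene carbon to the hydrogen-bearing carbon. O3-C5 drops to a single bond. C7-C4 drops to a single bond. C5-C7 rises to a double bond. C9-C1 drops from a triple bond to a double bond. C4-O2 is drawn as a double bond on both sides.

The product holds a new six-membered ring with one oxygen in it. In that ring O3 links C5, which still bears the isopropoxy group, to C9, which still bears the chlorine, while C4 bears O2 as a ring ketone.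

Counted from the separated molecules; in this class two molecules meet at the saddle point; all at B3LYP-D3(BJ)/def2-SVP, geometries and harmonic frequencies too, as ideal gases at 298.15 K and 1 atm each.

From electronic to Gibbs free energy a barrier adds three changes: zero-point energy, thermal enthalpy, and entropy times minus the temperature.

The barrier goes from 17.4 kcal/mol in electronic energy to 28.6 kcal/mol in free energy: by +11.2 kcal/mol.

By itself the entropy term is +11.3 kcal/mol: two molecules that moved freely are one unit at the saddle point, and that motion is now vibration.

Four in five of 239 counted reactions of the class show a correction from +11.4 kcal/mol to +13.9 kcal/mol, median +12.7 kcal/mol; here it lies under that range.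

What to try on a further reaction of the class: add 12.7 kcal/mol, allow a margin of 1.3 kcal/mol; at least four cases in five stayed inside that.

This reaction's own sum, 30.1 kcal/mol, misses the computed 28.6 kcal/mol by 1.5 kcal/mol: outside the margin.

How often such an estimate holds was counted on some computed cases of the class; for further cases it may hold less often.

This step's electronic barrier is better taken from ωB97M-V/def2-TZVP, which on the same geometries gives 25.2 kcal/mol.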